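Could you take me through this ring opening bond by bond, and then tell me how its barrier is stated?

Read the groups off the drawing, `O=[C:4]1[CH:1]=[C:9](c2ccncc2)[C@@H:2]1Cl>>O=[C:4]=[CH:1]/[C:9](c1ccncc1)=[CH:2]\Cl`: a chlorine on C2, a pyridine ring on C9, and a carbonyl oxygen on C4. As drawn, from left to right, this step is an electrocyclic ring opening of a cyclobutenone to a vinylketene.

The reactant holds a four-membered ring of carbon atoms. Going round it, the ring runs C4, C1, C9, C2 and back to C4. C4 is the carbonyl carbon, doubly bonded to oxygen and singly bonded to C1 and C2. C1 carries one hydrogen and is doubly bonded to C9. C9 carries the pyridine ring, joined through the carbon opposite the ring nitrogen. That nitrogen stands apart from the reacting atoms, and the pyridine ring keeps all its bonds in this step. C2 carries one hydrogen and the chlorine, and it is the one stereocentre of the reactant. It lies between the carbonyl carbon and C9, so the chlorine and the pyridine ring stand on neighbouring ring atoms.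

Four bonds change, all of them among the ring atoms. C4-C2 breaks, and that opens the ring. C4-C1 rises to a double bond. C9-C2 rises to a double bond. C1-C9 drops to a single bond.

The product is an open chain running from the oxygen through C4, C1 and C9 to C2. C4 now bears two double bonds, one to oxygen and one to C1, and that is the new ketene unit. C2 is now an alkene carbon bearing its hydrogen and the chlorine, with the pyridine ring on C9 at the other end of that double bond.

Both barriers count from the reactant at its lowest located minimum, at B3LYP-D3(BJ)/def2-SVP, with geometries and harmonic frequencies of that level, as an ideal gas at 298.15 K and 1 atm; in this class one molecule passes through the saddle point. From electronic to Gibbs free energy a barrier adds three changes: zero-point energy, thermal enthalpy, and entropy times minus the temperature. This reaction's barrier: 32.4 kcal/mol in electronic energy, 30.6 kcal/mol in free energy; the correction is -1.8 kcal/mol. The entropy term alone comes to -0.1 kcal/mol: a single molecule keeps its translation and nearly all its rotation on the way to the saddle point. 606 reactions of the class are counted: their median correction is -1.8 kcal/mol, and four of five run from -2.4 kcal/mol to -1.3 kcal/mol; here it lies inside that range. What to try on a further reaction of the class: take off 1.8 kcal/mol, allow a margin of 0.6 kcal/mol; at least four cases in five stayed inside that. Here: 32.4 kcal/mol less 1.8 kcal/mol leaves 30.6 kcal/mol, against 30.6 kcal/mol computed: 0.0 kcal/mol apart, inside the margin.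

How often such an estimate holds was counted on some computed cases of the class; for further cases it may hold less often.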